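Let us take this step from the drawing, `C[S@:1](=[O:7])[CH2:2][CH2:8]C(=O)c1ccccc1>>C[S:1][OH:7].O=C(c1ccccc1)[CH:8]=[CH2:2]`, and read what stands around the reacting atoms. S1 carries a methyl group and the oxygen O7, and it is bonded to the methylene carbon C2. Next to C2 comes C8, which holds the hydrogen H8 and, on its other side, the benzoyl group: a carbonyl carbon with a phenyl ring on it. So the chain from O7 through S1, C2 and C8 to H8 contains every atom that takes part.

What must happen to reach the products? You get `C[S:1][OH:7]` and `[CH2:2]=[CH:8]C(=O)c1ccccc1` from `C[S@:1](=[O:7])[CH2:2][CH2:8]C(=O)c1ccccc1`. The bond H8-O7 forms. The bond H8-C8 breaks, and C2-S1 breaks as well. Between the two carbons, C8-C2 rises to a double bond, which ends up next to the carbonyl group of the enone, while S1-O7 drops to a single bond. One molecule becomes two in the same step.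

Where do the geometries come from? The saddle point, in which the benzoyl carbonyl group is s-cis to the forming C8-C2 double bond, and the minima on both sides were optimised at B3LYP-D3(BJ)/def2-SVP in the gas phase. Each further level is a single point on those structures.

Now the questions. How high is the barrier at the level of the geometries? What do the other levels make of the same saddle point? Which way does each shift point, and by how much?

You need a convention for the energies: unless something else is named, an energy here is an electronic energy at B3LYP-D3(BJ)/def2-SVP in the gas phase, and a barrier is counted from the reactant at its lowest located minimum.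

For the climb to the saddle point, the barrier in electronic energy above the reactant at its lowest located minimum in the gas phase, always with the saddle point and the minima on both sides as optimised at B3LYP-D3(BJ)/def2-SVP, comes to 15.5 kcal/mol at B3LYP-D3(BJ)/def2-SVP, 22.0 kcal/mol at B3LYP-D3(BJ)/def2-TZVP and 18.5 kcal/mol at ωB97X-D/def2-SVP.

And the reaction energies? With the geometries' own level you get a reaction energy in electronic energy between the separate, relaxed molecules of the two sides at B3LYP-D3(BJ)/def2-SVP in the gas phase that comes to 13.9 kcal/mol. Keeping the name of the functional and changing the basis set, the calculation finds a reaction energy in electronic energy between the separate, relaxed molecules of the two sides at B3LYP-D3(BJ)/def2-TZVP//B3LYP-D3(BJ)/def2-SVP in the gas phase that comes to 19.9 kcal/mol. The remaining level yields a reaction energy in electronic energy between the separate, relaxed molecules of the two sides at ωB97X-D/def2-SVP//B3LYP-D3(BJ)/def2-SVP in the gas phase that comes to 14.4 kcal/mol.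

Now the shifts of the barrier, in the same order of levels. As for the first, in electronic energy in the gas phase, the change from B3LYP-D3(BJ)/def2-SVP to B3LYP-D3(BJ)/def2-TZVP//B3LYP-D3(BJ)/def2-SVP raises the barrier, counted from the reactant at its lowest located minimum, by 6.5 kcal/mol. As for the second, in electronic energy in the gas phase, the change from B3LYP-D3(BJ)/def2-SVP to ωB97X-D/def2-SVP//B3LYP-D3(BJ)/def2-SVP raises the barrier, counted from the reactant at its lowest located minimum, by 3.0 kcal/mol.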